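Student: If someone sees only the drawn structures of this ring opening, how high a barrier and what kind of transition state do they arrive at, and how does that compare with the calculation?

Let us begin with what the forecaster had to work with. It saw the reactant `C[C@]12CC[C@H]1CO2` and the product `C=CCOC(=C)C`, it was told which bonds change, and it knew the method and the medium. It saw no energy, no distance and no bond order from the calculation.

The structures themselves say a good deal. In the labelled reaction `C[C@@:4]12OC[C@@H:9]1[CH2:1][CH2:5]2>>C[C:4](OC[CH:9]=[CH2:1])=[CH2:5]` the reactant holds a ring of four carbon atoms, C4, C5, C1 and C9. C4 carries a methyl group and the oxygen atom, and a methylene group links that oxygen to C9. C4-C9 breaks, and C5-C1 breaks as well. C4-C5 rises to a double bond, and C1-C9 rises to a double bond too. The oxygen and its methylene group stay as they are, so the product is an open chain in which they tie the two new alkene ends to each other.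

Now the reasoning from these structures. The forecaster argued that a four-membered carbon ring cannot easily split into two alkenes with both bonds giving way evenly. It therefore expected one bond to stretch well beyond the other at the saddle point. The forecaster reasoned that C4-C9 would be the one to stretch, since breaking it should leave radical character on C4, where the methyl group and the lone pair of the oxygen could steady it. C5-C1, between two plain methylene carbons, was expected to be stretched to a smaller degree. For the energy, the forecaster assumed that the small fused rings would make the opening easier than that of an ordinary four-membered carbon ring, and that the oxygen on C4 would help a little further. With one bond expected to be largely broken and the other only starting, the forecaster judged that the transition state should sit midway along the path.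

Now to the calculated path, beginning with geometry. The four reacting atoms form a ring of four atoms at the saddle point, and the path runs in one stage. The starting structure has a C4-C9 distance of 1.56 Å at the reactant end of the path and a C5-C1 distance of 1.56 Å. For the bond at the oxygen-bearing carbon, the optimised saddle point has a C4-C9 distance of 1.90 Å at the transition state. The forecast of 2.25 Å for C4-C9 is 0.35 Å longer than the calculated value. The bond between the two methylene carbons comes next, with a C5-C1 distance of 2.02 Å. On this second distance, the forecast of 1.90 Å for C5-C1 is 0.12 Å shorter than the calculated value and counts as a hit.

Distances are one measure of a breaking bond, and bond orders are another. A note on definitions belongs here: charges are IAO charges and bond orders are Wiberg bond orders in the IAO basis, at B3LYP-D3(BJ)/def2-SVP. By that measure, the bond order of C4-C9 at the transition state, 0.41, and that of C5-C1, 0.41, are about the same. The calculation also assigns a synchronicity of 0.98 at the transition state. The guess that C4-C9 would stretch well beyond C5-C1 does not hold: the two bonds give way about evenly, and C5-C1 is slightly the longer. Counted as progress, on average the two breaking bonds stand at 59% of their change in bond order at the transition state. As to where the saddle point lies along the path, the blind forecast that the transition state would be central holds: the saddle point is central.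

That leaves the energy, and one convention has to be fixed for it: barriers are counted from the minimum at the reactant end of the path; unless something else is named they are given in electronic energy, in the gas phase, at ωB97M-V/def2-TZVP//B3LYP-D3(BJ)/def2-SVP. Between its two ends the step has a reaction energy of -3.3 kcal/mol in electronic energy between the minima at the two ends of the path at ωB97M-V/def2-TZVP//B3LYP-D3(BJ)/def2-SVP in the gas phase. For the climb, the computed path yields a barrier in electronic energy above the minimum at the reactant end of the path at ωB97M-V/def2-TZVP//B3LYP-D3(BJ)/def2-SVP in the gas phase that comes to 94.1 kcal/mol. Set against this number, the blind forecast of 37.0 kcal/mol for the barrier in electronic energy above the minimum at the reactant end of the path at ωB97M-V/def2-TZVP//B3LYP-D3(BJ)/def2-SVP in the gas phase lies 57.1 kcal/mol under the calculated value.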